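`CC(C)/[CH:8]=[S+:7]/[O-:4].c1cc([CH:2]=[CH2:3])cs1`

The ring of five reacting atoms at the saddle point of this step runs through C8, S7, O4, C3 and C2, in the exo arrangement, and the reaction as drawn is `CC(C)/[CH:8]=[S+:7]/[O-:4].c1cc([CH:2]=[CH2:3])cs1>>CC(C)[C@@H:8]1[S:7][O:4][CH2:3][C@H:2]1c1ccsc1`. The step drawn here, read from left to right, is a 1,3-dipolar cycloaddition of a sulfine (a thiocarbonyl oxide) to an alkene. This sulfine has two forms, and this step starts from the one with the larger group on carbon across from the oxygen; its barrier and reaction energy count from that form alone. The sulfine `CC(C)/[CH:8]=[S+:7]/[O-:4]` has its three reacting atoms in the order C8, S7, O4: C8 is double-bonded to S7 and bears one hydrogen and an isopropyl group, S7 holds the formal positive charge, and O4, singly bonded to S7, holds the formal negative charge. In the alkene `[CH2:3]=[CH:2]c1ccsc1`, C2 bears one hydrogen and a thiophene ring, attached through a ring carbon that is not bonded to the ring sulfur, while C3 is a terminal methylene. Two bonds form: C8-C2 forms between the two carbon ends, and O4-C3 forms between the oxygen and the methylene end. C8-S7 drops to a single bond, and C2-C3 drops to a single bond. In the product `CC(C)[C@@H:8]1[S:7][O:4][CH2:3][C@H:2]1c1ccsc1`, the new bonds close a saturated five-membered ring that carries no formal charges, with the isopropyl group on C8, the thiophene ring on the neighbouring C2, and a defined configuration drawn at both carbons. One level throughout, B3LYP-D3(BJ)/def2-SVP, gas phase, geometries and harmonic frequencies included; in this class two molecules meet at the saddle point; each barrier is taken from the separated molecules. A barrier with zero-point energy is the electronic barrier plus the change in the energy that vibrations retain at absolute zero. This step's barrier: 8.6 kcal/mol in electronic energy, 10.1 kcal/mol with zero-point energy; the correction is +1.5 kcal/mol. 491 steps counted for the class: a median correction of +1.5 kcal/mol, four in five between +1.3 kcal/mol and +1.8 kcal/mol; this step's correction lies inside that range. Adding 1.5 kcal/mol to the electronic barrier of each of these steps gave the one with zero-point energy to within 0.3 kcal/mol in at least four cases in five: the margin to keep. For this step the sum is 10.1 kcal/mol, the computed barrier 10.1 kcal/mol: a gap of 0.0 kcal/mol, inside the margin. A basis as small as def2-SVP describes oxidised sulfur poorly. On the same geometries the more reliable ωB97M-V/def2-TZVP gives this step an electronic barrier of 19.9 kcal/mol.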